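`O=[S@:3]1[O:6][CH2:2][CH:8]=[CH:7][C@H:9]1C1CCCC1`

Which bonds change when this ring comes apart, and what barrier does the step have?

The bonds change in the ring of six atoms drawn in the reactant: S3, O6, C2, C8, C7 and C9. Here is the reaction as drawn: `O=[S@:3]1[O:6][CH2:2][CH:8]=[CH:7][C@H:9]1C1CCCC1>>O=[S:3]=[O:6].C1CCC(/[CH:9]=[CH:7]/[CH:8]=[CH2:2])C1`. As drawn, from left to right, this step is a retro-hetero-Diels-Alder loss of sulfur dioxide from a sultine to a diene. In the reactant, S3 carries a doubly bonded oxygen outside the ring and single bonds to O6 and C9. O6 is joined to the methylene carbon C2, and C2 is joined to C8. C7-C8 is the ring's double bond. C9 carries one hydrogen and the cyclopentyl group, and both S3 and C9 are drawn as stereocentres. At the saddle point the reacting atoms form a ring of six atoms, endo. Two bonds break: C9-S3 and C2-O6. C7-C8 drops to a single bond. C9-C7 rises to a double bond, C8-C2 rises to a double bond, and O6-S3 rises to a double bond. S3 now bears two doubly bonded oxygens in sulfur dioxide. The new open-chain diene has a methylene end at C2 and the cyclopentyl group on C9, and its C9-C7 double bond is drawn trans.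

In this class one molecule passes through the saddle point; level, geometries and harmonic frequencies: B3LYP-D3(BJ)/def2-SVP, gas phase; both barriers count from the reactant at its lowest located minimum. The zero-point energy is the vibrational energy left at absolute zero; the saddle point's share less the starting point's is added to the electronic barrier. With zero-point energy the barrier of this step reads 18.4 kcal/mol, in electronic energy 20.3 kcal/mol: they differ by the correction, -1.9 kcal/mol. 324 of this class's steps give a median correction of -1.7 kcal/mol; their middle four fifths span -1.9 kcal/mol to -1.5 kcal/mol; the step told here lies at the lower end of that range. On a further step of the class take 1.7 kcal/mol off the electronic barrier and keep a margin of 0.2 kcal/mol: that held in at least four of five counted steps. Here: 20.3 kcal/mol less 1.7 kcal/mol leaves 18.6 kcal/mol, against 18.4 kcal/mol computed: 0.2 kcal/mol apart, inside the margin.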